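A forecaster given this step saw the drawn structures and the list of bonds that change, and no number from the calculation. The step is `O=[S:4]1(=O)[CH2:9][CH:3]=[CH:2][C@@H:8]1c1ccccc1Cl>>O=[S:4]=O.Clc1ccccc1/[CH:8]=[CH:2]/[CH:3]=[CH2:9]`. The reactant `O=[S:4]1(=O)[CH2:9][CH:3]=[CH:2][C@@H:8]1c1ccccc1Cl` has a five-membered ring made of S4, C9, C3, C2 and C8. S4 carries two oxygens, and C9 is a methylene. C3 and C2 each carry one hydrogen and are joined by a double bond. C8 carries one hydrogen and the chlorophenyl group, and it is drawn with a defined configuration. The products are sulfur dioxide, `O=[S:4]=O`, and the diene `[CH2:9]=[CH:3]/[CH:2]=[CH:8]/c1ccccc1Cl`, which is drawn trans at its aryl-bearing double bond. C9-S4 and C8-S4 break. C9-C3 and C2-C8 each rise to a double bond, and C3-C2 drops to a single bond.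

The forecaster reasoned that the sulfur atom would leave with both its oxygens as one small molecule. It expected both carbon-sulfur bonds to be stretched well past their lengths in the reactant at the saddle point. The forecaster thought that the substituents would set these two lengths apart. It reasoned that the chlorophenyl group should spread developing radical or cationic character from C8 into its ring. The methylene C9 would have no such help. C8-S4 should therefore be clearly longer than C9-S4 at the saddle point. The forecaster judged the barrier from the heating that it thought such a ring would need. It expected the aryl group to lower the barrier of the unsubstituted ring by a small amount. The forecaster pictured a transition state roughly midway between reactant and products. It expected the two bonds to sulfur to be stretched there and the diene to be not yet planar or conjugated.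

Now the calculation. There, the path runs in one stage, and the saddle point has a single imaginary frequency of 295i cm-1. The methylene side of the ring starts with a C9-S4 distance of 1.84 Å at the reactant end of the path, and the saddle point has a C9-S4 distance of 2.22 Å at the transition state. The forecast of 2.30 Å for C9-S4 was 0.08 Å too long, which counts as a hit. On the aryl side, the optimised structures have a C8-S4 distance of 1.89 Å at the reactant end of the path, and then a C8-S4 distance of 2.41 Å at the transition state. The forecast of 2.55 Å for C8-S4 was 0.14 Å too long, which counts as a hit. C8-S4 at the transition state, 2.41 Å, is longer than C9-S4, 2.22 Å.

The bonding at the saddle point comes next. Bond orders are Wiberg bond orders in the IAO basis and charges are IAO charges, at B3LYP-D3(BJ)/def2-SVP. The two bonds to sulfur stand at a C9-S4 bond order of 0.40 at the transition state and a C8-S4 bond order of 0.28. The carbon chain of the former ring has a C9-C3 bond order of 1.33, a C2-C8 bond order of 1.33 and a C3-C2 bond order of 1.52. The atoms of the breaking bonds carry charges as well. Sulfur starts with 1.89 e on S4 at the reactant end of the path and then has 1.52 e on S4 at the transition state. The methylene carbon starts with -0.44 e on C9 at the reactant end of the path and then has -0.34 e on C9 at the transition state. The aryl-bearing carbon starts with -0.29 e on C8 at the reactant end of the path and then has -0.16 e on C8 at the transition state. The motion across the saddle point divides as follows: C9-S4 makes up 67% of the stretching of the two breaking bonds in the imaginary mode, and C8-S4 makes up 33% of the stretching of the two breaking bonds in the imaginary mode. In terms of bond order, C9-S4 stands at 46% of its change in bond order at the transition state, and C8-S4 stands at 61% of its change in bond order. The two breaking bonds have made 54% of their change in bond order on average. Concerning the place of the saddle point along the path, the blind forecast that the transition state would be central holds: the saddle point is central.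

Energies remain. Unless something else is named, an energy here is an electronic energy at ωB97M-V/def2-TZVP on geometries from B3LYP-D3(BJ)/def2-SVP in the gas phase, and a barrier is counted from the reactant at its lowest located minimum. The overall step comes with a 13.9 kcal/mol reaction energy in electronic energy between the separate, relaxed molecules of the two sides at ωB97M-V/def2-TZVP//B3LYP-D3(BJ)/def2-SVP in the gas phase. To pass the saddle point, the reactant has to cross a barrier in electronic energy above the reactant at its lowest located minimum at ωB97M-V/def2-TZVP//B3LYP-D3(BJ)/def2-SVP in the gas phase that comes to 29.0 kcal/mol. The blind forecast of 32.0 kcal/mol for the barrier in electronic energy above the reactant at its lowest located minimum at ωB97M-V/def2-TZVP//B3LYP-D3(BJ)/def2-SVP in the gas phase was 3.0 kcal/mol too high.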